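`CC(=O)c1ccc([C:10](=[O:7])[CH:3]=[C:5]=[O:4])cc1.C[C:1]#[CH:2]>>CC(=O)c1ccc(-[c:10]2[o:7][c:1](C)[cH:2][c:5](=[O:4])[cH:3]2)cc1`

`CC(=O)c1ccc([C:10](=[O:7])[CH:3]=[C:5]=[O:4])cc1.CO[C:1]#[CH:2]>>CO[c:1]1[o:7][c:10](-c2ccc(C(C)=O)cc2)[cH:3][c:5](=[O:4])[cH:2]1`

Each of the two reactions drawn here, read from left to right, is a [4+2] cycloaddition of an alpha-oxoketene with an alkyne to a 4H-pyran-4-one.

One group is changed between the two reactions: the methyl member carries a methyl group on C1 of the alkyne, and the methoxy member carries a methoxy group, bonded through its oxygen to that same C1. The rest of the two drawings is identical. C1 is an atom that gains a bond, and the changed group sits directly on it. The other alkyne carbon, C2, carries a hydrogen. The alpha-oxoketene is shared by both members: a benzene ring with an acetyl group para to a side chain. In that chain the carbonyl carbon C10, double-bonded to O7, is attached to the ring and to C3, which bears a hydrogen; C3 is double-bonded to C5, and C5 is double-bonded to O4. In both members two bonds form, O7-C1 and C5-C2, and none breaks. O7-C10 drops to a single bond, C10-C3 rises to a double bond, and C3-C5 drops to a single bond. C1-C2, a triple bond in the alkyne, is a double bond in the product. Each product holds a new ring of six atoms, one oxygen and five carbons. O4 is the carbonyl oxygen on C5, the acetylphenyl group stands on C10, and the methyl or methoxy group stands on C1, beside the ring oxygen O7.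

Both kinds of energy are asked on one set of geometries, optimised at B3LYP-D3(BJ)/def2-SVP, with the harmonic frequencies from there; all barriers here come from one level, B3LYP-D3(BJ)/def2-SVP, in the gas phase; which barrier is the lower is said only for gaps over 1.0 kcal/mol; the zero of both barriers is the separated molecules; 298.15 K and 1 atm, ideal gas, are the conditions of the free energies; two freely moving molecules have become one body at the saddle point, which trades translation and rotation for vibration, and the free energy counts this trade where the electronic energy does not. The methyl member comes to a barrier of 12.0 kcal/mol in electronic energy, the methoxy member to one of 2.6 kcal/mol; between the two lies a gap of 9.4 kcal/mol, the methoxy member being the lower. In free energy the barrier is 24.5 kcal/mol for the methyl member and 15.9 kcal/mol for the methoxy member; the gap is 8.6 kcal/mol, and the lower barrier is the methoxy member's. The change from electronic energy to free energy moves the methyl member's barrier by +12.5 kcal/mol and the methoxy member's by +13.3 kcal/mol; with its sign, as the methoxy member's barrier less the methyl member's, the gap reads -9.4 kcal/mol and then -8.6 kcal/mol: a move of 0.8 kcal/mol. Among 299 counted pairs that 216 reactions of the class form, 12.7 kcal/mol is the median size of a barrier's move and 0.5 kcal/mol that of a gap's; eight of ten gaps move by 0.8 kcal/mol or less; among the 196 pairs with a called gap in electronic energy the order is the same in free energy for 170, the other way round for none and too close to call for 26; this pair is one of those counted. Turning to a further pair of the class, take the gap in electronic energy as the estimate of the gap in free energy, usually to within 0.8 kcal/mol; a barrier by itself moves by 12.7 kcal/mol in the median, at least twice as far as a gap (0.5 kcal/mol); how true the harmonic treatment is lies outside these numbers. Here the gap moves by 0.8 kcal/mol and so lies within the 0.8 kcal/mol that eight of ten keep; the methoxy member has the lower barrier in electronic energy and in free energy alike: the order holds.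

How often such an estimate holds was counted on some computed cases of the class; for further cases it may hold less often.

Outside that comparison, on the same geometries, the more reliable ωB97M-V/def2-TZVP gives electronic barriers of 19.6 kcal/mol for the methyl member and 9.5 kcal/mol for the methoxy member.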